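`C[S:3]Cc1ccco1.CCC[CH2:4][Cl:7]`

Sulfur S3 carries a methyl group on one side and, on the other, a methylene that leads straight to a furan ring, a five-membered ring with one oxygen in it. Carbon C4 is the end of a straight four-carbon chain and holds the chlorine Cl7, so it is a plain primary carbon with two hydrogens and a propyl tail. The step as drawn is `C[S:3]Cc1ccco1.CCC[CH2:4][Cl:7]>>CCC[CH2:4][S@@+:3](C)Cc1ccco1.[Cl-:7]`. The step drawn here, read from left to right, is a bimolecular alkylation of a sulfide by an alkyl halide to a sulfonium salt. Two bonds change: S3-C4 forms and C4-Cl7 breaks. As drawn, the sulfur ends up with a positive charge and three carbon groups on it, and Cl7 leaves as a chloride anion.

The forecaster pictured one continuous stage with a single saddle point. The forecaster reasoned that a neutral sulfur and a departing anion would make charge build up before the chloride was released. The forecaster expected the breaking of C4-Cl7 to run slightly ahead of the making of S3-C4. The forecaster concluded that the transition state would be late. The forecaster reasoned that chloride would leave only modestly well and that the sulfide would attack only moderately strongly. It expected a slow reaction for a neutral sulfide displacing chloride from a primary carbon.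

Now to the calculation. What follows is electronic energy at B3LYP-D3(BJ)/ma-def2-SVP (with p functions on hydrogen) in a conductor-like polarizable continuum model of acetonitrile wherever nothing else is named, with each barrier counted from the complex of the two partners; the geometries were optimised in that medium too. The bond orders are of Wiberg's kind, in the IAO basis and the charges are IAO charges. Following S3 and Cl7 around C4 in the calculation, at 23% of the stretch of the path in which the bonds change the electronic energy at B3LYP-D3(BJ)/ma-def2-SVP (with p functions on hydrogen) in a conductor-like polarizable continuum model of acetonitrile is 14.5 kcal/mol above the complex of the two partners, with S3-C4 at 2.78 Å (bond order 0.14), C4-Cl7 at 2.19 Å (0.68).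

Where does the transition state lie? The transition state lies at 46% of the stretch of the path in which the bonds change. The blind forecast that the transition state would be late does not hold: judged by how far the bond changes have come at the transition state, 47% on average (under 40% early, over 60% late), the transition state is central; the per cent of the stretch says where it lies on the way, which is another measure.

How high is that saddle point? The calculation puts the climb at a barrier of 25.7 kcal/mol in electronic energy above the complex of the two partners at ωB97M-V/def2-TZVP//B3LYP-D3(BJ)/ma-def2-SVP (with p functions on hydrogen) in a conductor-like polarizable continuum model of acetonitrile. Beside it stands a barrier of 18.2 kcal/mol in electronic energy above the complex of the two partners at B3LYP-D3(BJ)/ma-def2-SVP (with p functions on hydrogen) in a conductor-like polarizable continuum model of acetonitrile. The blind forecast of 26.0 kcal/mol for the barrier in electronic energy above the complex of the two partners at B3LYP-D3(BJ)/ma-def2-SVP (with p functions on hydrogen) in a conductor-like polarizable continuum model of acetonitrile was 7.8 kcal/mol too high.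

Which of C4-Cl7 and S3-C4 changes first? The blind forecast that C4-Cl7 would change before S3-C4 along the path has the numbers leaning in its favour: they put C4-Cl7 ahead, though not by enough on every measure for a firm call. Bond by bond, C4-Cl7 is half changed at 41% of the stretch of the path in which the bonds change, and S3-C4 is half changed at 56% of that stretch. As for the shape of the path, the blind forecast that the path would run in one stage holds: along the path the bonds change in one stage.

In the calculation, back at C4 with S3 and Cl7 in view, at 51% of the stretch of the path in which the bonds change the electronic energy at B3LYP-D3(BJ)/ma-def2-SVP (with p functions on hydrogen) in a conductor-like polarizable continuum model of acetonitrile is 18.0 kcal/mol above the complex of the two partners, with S3-C4 at 2.50 Å (bond order 0.42), C4-Cl7 at 2.49 Å (0.35). The point at 51% of that stretch is not the path's end: its energy stands 24.9 kcal/mol above the minimum at the product end of the path. The calculation gives a reaction energy in electronic energy between the minima at the two ends of the path at B3LYP-D3(BJ)/ma-def2-SVP (with p functions on hydrogen) in a conductor-like polarizable continuum model of acetonitrile that comes to -6.9 kcal/mol.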